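What has to happen to the bonds in `C=[C:7](O)[O:1][C:5](C(C)N)=[CH2:8]>>C=[C:7](O)[CH2:8][C:5](C(C)N)=[O:1]`, how high is the barrier for it, and what margin do I keep on a further step of this class?

C7-C8 has to be made and C7-O1 has to be broken. The steps of one class all share one pattern of changing bonds between the same elements; in this step a carbon-carbon bond forms, a carbon-oxygen bond breaks, a carbon-oxygen single bond becomes a double bond and a carbon-carbon double bond becomes a single bond; the members are steps that start from one molecule, taken from a public data set and computed anew. Membership goes by the changing bonds and by which of them share an atom, not by what else the molecule bears; the largest member has 10 non-hydrogen atoms.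

Now the molecule itself. The reactant is an open chain of nine non-hydrogen atoms with no ring, and it is an ether: O1 links the two alkene carbons C7 and C5. C7 bears a hydroxyl group and a methylene end, joined to it by a double bond. C5 bears the methylene carbon C8, also by a double bond, and a side chain, a carbon that carries a methyl group, an amino group and one hydrogen. In the reactant, C7 and C8 are joined only through O1 and C5. At the saddle point the reacting atoms C7, O1, C5 and C8 form a ring of four atoms. C5-O1 rises to a double bond and C5-C8 drops to a single bond. The product is an open-chain ketone with an enol end: O1 is now the carbonyl oxygen on C5, C8 is a methylene between C5 and C7, and C7 bears C8 in the place of O1.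

One level throughout, B3LYP-D3(BJ)/def2-SVP, geometries and harmonic frequencies included; 298.15 K, an ideal gas at 1 atm; in this class one molecule passes through the saddle point; each barrier is taken from the minimum at the reactant end of the path. Three terms lead from the electronic barrier to the free energy of activation: zero-point energy, thermal enthalpy, and minus the temperature times the entropy, each as a change. -2.0 kcal/mol: that is the correction of this step, whose barrier is 69.4 kcal/mol in electronic energy and 67.4 kcal/mol in free energy. 79 steps counted for the class: a median correction of -1.8 kcal/mol, four in five between -3.5 kcal/mol and -0.3 kcal/mol; this step's correction lies inside that range. Taking 1.8 kcal/mol off the electronic barrier of each of these steps gave the one in free energy to within 1.7 kcal/mol in at least four cases in five: the margin to keep. Here: 69.4 kcal/mol less 1.8 kcal/mol leaves 67.6 kcal/mol, against 67.4 kcal/mol computed: 0.2 kcal/mol apart, inside the margin.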